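`C[C:4](C)=[N+:9]=[N-:6].COC(=O)C[C:2]#[CH:1]`

Five atoms make up the ring in which the bonds change: C4, N9, N6, C1 and C2. A sceptic counts them off the drawing and takes nothing on trust: `C[C:4](C)=[N+:9]=[N-:6].COC(=O)C[C:2]#[CH:1]>>COC(=O)C[C:2]1=[CH:1][N:6]=[N:9][C:4]1(C)C`. On the left stand two separate molecules, and neither holds a ring. In one, C4 carries two methyl groups and is joined to N9, which bears the formal positive charge; N6 is the open end of that chain and bears the formal negative charge. In the other, C2 and C1 share a triple bond, C1 carries a hydrogen, and C2 carries a methylene group that leads on to the ester group. On the right there is one molecule with a ring of five atoms, and the ester group stays outside that ring. Two bonds form, C4-C2 and N6-C1. C4-N9 drops to a single bond. C2-C1 is drawn triple on the left and double on the right. C4 ends up with four neighbours: two methyl carbons, N9 and C2. C1 keeps its hydrogen.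

The step drawn here, read from left to right, is a 1,3-dipolar cycloaddition of a diazo compound to an alkyne.

A number deserves belief only once its terms are plain. Energies are given in electronic energy at B3LYP-D3(BJ)/def2-SVP in the gas phase and a barrier is counted from the complex of the two partners, unless something else is named. The charges are IAO charges and the bond orders are of Wiberg's kind, in the IAO basis.

Take C4 and C2, then N6 and C1, the pairs that the new bonds join. Where do they stand at a point on the way up? The point at 26% of the stretch of the path in which the bonds change has an electronic energy at B3LYP-D3(BJ)/def2-SVP in the gas phase of 16.3 kcal/mol above the complex of the two partners, with 2.38 Å for C4-C2 (bond order 0.21), 2.35 Å for N6-C1 (0.20).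

Where does the transition state lie? 31% of the stretch of the path in which the bonds change lies before the transition state. How far have C4-C2 and N6-C1 changed there in bond order? At the transition state the two forming bonds stand, on average, at 25% of their change in bond order; under 40% counts as early and over 60% as late, so it is early; the per cent of the stretch measures something else, the place on the way. How high is that saddle point? It carries a barrier of 16.7 kcal/mol above the complex of the two partners, in electronic energy at B3LYP-D3(BJ)/def2-SVP in the gas phase, and beside it stands a barrier of 18.0 kcal/mol above the complex of the two partners, in electronic energy at ωB97M-V/def2-TZVP//B3LYP-D3(BJ)/def2-SVP in the gas phase.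

Along the path the bonds change in one stage.

Back to the two new bonds, then, and to the test of the drawn ring. How long are C4-C2 and N6-C1 at the close of the stretch? The point at 99% of the stretch of the path in which the bonds change has an electronic energy at B3LYP-D3(BJ)/def2-SVP in the gas phase of 43.3 kcal/mol below the complex of the two partners, with 1.57 Å for C4-C2 (bond order 0.96), 1.55 Å for N6-C1 (1.01). At 99% of that stretch the path is not yet at its end: the energy there lies 7.7 kcal/mol above the minimum at the product end of the path. For the whole step the calculation gives a reaction energy that comes to -51.0 kcal/mol between the minima at the two ends of the path, in electronic energy at B3LYP-D3(BJ)/def2-SVP in the gas phase.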